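The bonds to be made and changed are named by the atom labels of the reaction `O=c1o[cH:8][cH:5][cH:7][cH:6]1.CS[C:9]#[C:2]C>>CS[C:9]1=[C:2](C)[C@@H:6]2C(=O)O[C@H:8]1[CH:5]=[CH:7]2`. The step drawn here, read from left to right, is a Diels-Alder reaction of a 2-pyrone with an alkyne. The pyrone `O=c1[cH:6][cH:7][cH:5][cH:8]o1` is a six-membered ring of five carbons and one oxygen. The ring oxygen is bonded on one side to the unlabelled carbonyl carbon, which carries an exocyclic oxygen, and on the other side to C8. From C8 the ring runs through C5 and C7 to C6, and C6 is bonded to the carbonyl carbon. As drawn, the ring holds two carbon-carbon double bonds, C6-C7 and C5-C8, joined by the single bond C7-C5. Each of C5, C6, C7 and C8 bears one hydrogen. The four carbons C6, C7, C5 and C8 form the diene; its two ends are C6, next to the carbonyl carbon, and C8, next to the ring oxygen. The alkyne `C[C:2]#[C:9]SC` has its triple bond between C2 and C9. C2 bears a methyl group, and C9 bears a methylthio group, attached through sulfur. Two bonds form in the step, C6-C2 and C8-C9, and no bond breaks. The methyl-bearing carbon joins the diene end next to the carbonyl carbon, and the sulfur-bearing carbon joins the end next to the ring oxygen. C6-C7 drops to a single bond, and C5-C8 drops to a single bond. C7-C5 rises to a double bond. C2-C9, a triple bond in the alkyne, drops to a double bond. The product `CS[C:9]1=[C:2](C)[C@H:6]2[CH:7]=[CH:5][C@@H:8]1OC2=O` is bicyclic: a new six-membered carbocycle of C6, C7, C5, C8, C9 and C2 is bridged between C6 and C8 by the lactone unit of carbonyl carbon and ring oxygen. C6 and C8 are now saturated bridgehead carbons, each with one hydrogen, and the new double bond between C2 and C9 carries the methyl and methylthio groups. B3LYP-D3(BJ)/def2-SVP for energies, geometries and harmonic frequencies alike, ideal gases at 298.15 K and 1 atm each; in this class two molecules meet at the saddle point, and barriers count from the separated molecules. A Gibbs free energy of activation adds to the electronic barrier the changes in zero-point energy, thermal enthalpy and, times minus the temperature, entropy. The barrier goes from 17.9 kcal/mol in electronic energy to 32.6 kcal/mol in free energy: by +14.7 kcal/mol. The entropy term alone comes to +14.3 kcal/mol: at the saddle point two molecules move as one unit, and free motion has turned into vibration. Over 157 counted reactions of the class: a median of +13.5 kcal/mol, +12.4 kcal/mol to +14.8 kcal/mol for four in five; here it lies inside that range. What to try on a further reaction of the class: add 13.5 kcal/mol, allow a margin of 1.3 kcal/mol; at least four cases in five stayed inside that. For this reaction the sum is 31.4 kcal/mol, the computed barrier 32.6 kcal/mol: a gap of 1.2 kcal/mol, inside the margin.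

How often such an estimate holds was counted on some computed cases of the class; for further cases it may hold less often.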